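Which bonds have to be made and broken in `C[C:1]([CH3:6])=[C:2](C)[N-:10][N+:7]#[C:5]c1cccc(Cl)c1>>C[C:1](=[CH2:6])/[C:2](C)=[N:10]\[N:7]=[CH:5]\c1cccc(Cl)c1`? H6-C5 has to form and H6-C6 has to break. The step drawn here, read from left to right, is a [1,6] shift of hydrogen from a methyl group, cis to the dipole on the far carbon of the vinyl group, to the nitrile carbon of an N-vinyl nitrile imine, giving an azine. This shift is one of two rival steps of this nitrile imine, and this calculation does not show it to beat the other, ring closure to a 4H-pyrazole.

What does the reactant carry at its reacting atoms? N10 bears a formal negative charge and N7 a formal positive charge. N7 is joined to C5 by a triple bond, and C5 bears a phenyl ring with a chlorine meta to C5. N10 is joined to C2, which carries a methyl group and is double-bonded to C1. C1 carries two methyl groups, and the carbon of one of them is C6, with its three hydrogens, among them H6.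

How far apart are the two ends of the shift? Counted along the chain, C6 is atom one and C5 is atom six, with C1, C2, N10 and N7 between them.

Which other bonds differ between the two drawings? C6-C1 rises to a double bond, and C2-N10 rises to a double bond. C1-C2 drops to a single bond, and N7-C5 drops to a double bond.

What is new in the product? C5 now bears the former H6 beside the chlorophenyl ring, C6 is a methylene end on C1, and the formal charges on N10 and N7 are gone.

Gas phase, electronic energies, barriers from the reactant at its lowest located minimum; the geometries come from B3LYP-D3(BJ)/def2-SVP. Between M06-2X/def2-TZVP and ωB97M-V/def2-TZVP this step's barrier moves by -3.7 kcal/mol: from 26.6 kcal/mol to 22.9 kcal/mol. The moves of 99 steps computed alike in its class have the median -1.9 kcal/mol; eight of ten of those steps lie between -3.8 kcal/mol and -1.4 kcal/mol: this step lies inside that span. Take the barrier at M06-2X/def2-TZVP of a next step computed alike and add the median of its class; the barrier at ωB97M-V/def2-TZVP should lie within 1.9 kcal/mol of that: in the class itself that held for eight of ten or more of the steps. Left as it stands, this step's 26.6 kcal/mol at M06-2X/def2-TZVP lies 3.7 kcal/mol from its barrier at ωB97M-V/def2-TZVP; adding the median gives 24.7 kcal/mol and leaves 1.8 kcal/mol: within the allowance. This step belongs to the 99 steps counted.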